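`CN(C)C(=O)[CH:3]=[N+:6]=[N-:9].c1coc([C:8]#[CH:1])n1`

C3-C8 and N9-C1 are the two bonds to be made in `CN(C)C(=O)[CH:3]=[N+:6]=[N-:9].c1coc([C:8]#[CH:1])n1>>CN(C)C(=O)[C@@H:3]1[N:6]=[N:9][CH:1]=[C:8]1c1ncco1`, and every pair of atoms bonded on the left stays bonded on the right. The step drawn here, read from left to right, is a 1,3-dipolar cycloaddition of a diazo compound to an alkyne.

What stands on the left? One molecule is the diazo compound `CN(C)C(=O)[CH:3]=[N+:6]=[N-:9]`. Its C3 carries one hydrogen and the carbonyl carbon of a dimethylamide group, and a chain of three atoms runs from C3 through N6 to the terminal N9. N6 bears the formal positive charge and N9 the formal negative charge. The other molecule is the alkyne `[CH:1]#[C:8]c1ncco1`. C1 is its terminal carbon, with one hydrogen, and C8 is its inner carbon, joined to an oxazole ring. That ring has five atoms, and the carbon bearing the alkyne stands between the ring oxygen and the ring nitrogen.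

What stands on the right? The one product is `CN(C)C(=O)[C@@H:3]1[N:6]=[N:9][CH:1]=[C:8]1c1ncco1`, with a new ring of five atoms, two of them nitrogens side by side. Its atoms run C3, N6, N9, C1, C8 and back to C3.

What becomes of the multiple bonds? C3-N6 drops to a single bond. The triple bond C8-C1 of the alkyne is a double bond in the ring, and N6 and N9 share the ring's other double bond. The drawing of the product has no formal charges on N6 and N9.

What sits at the reacting atoms in the product? The dimethylamide group and the oxazole ring stand on the neighbouring ring atoms C3 and C8, and C1, with its hydrogen, stands next to N9. C3 is drawn as a stereocentre with one defined configuration.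

One set of geometries, optimised at B3LYP-D3(BJ)/def2-SVP, serves both levels; all energies are electronic energies in the gas phase; a reaction energy is the difference between the separate, relaxed molecules of the two sides. At B3LYP-D3(BJ)/def2-SVP this step's reaction energy is -54.5 kcal/mol; at ωB97M-V/def2-TZVP it is -54.9 kcal/mol; the shift is -0.4 kcal/mol. Over 479 counted steps of this class, shifts run from -4.2 kcal/mol to -0.6 kcal/mol in eight cases of ten, with a median of -2.4 kcal/mol; this step is among those counted and lies over that span. Given a further step of the class, its reaction energy at B3LYP-D3(BJ)/def2-SVP less 2.4 kcal/mol stands for the one at ωB97M-V/def2-TZVP, with a margin of 1.8 kcal/mol (how far that span reaches from its median); what the margin covers is the shift's spread among the counted steps, not the error of either level. Worked on this step, -54.5 kcal/mol less 2.4 kcal/mol makes -56.9 kcal/mol; the calculation at ωB97M-V/def2-TZVP has -54.9 kcal/mol, a gap of 2.0 kcal/mol, outside the margin.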